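The forecaster reasoned that both leaving atoms depart from one and the same carbon. The structures show it. In `[H]/N=C\C(N)(O)[CH:9]([OH:5])[NH2:7]` the carbon C9 carries the hydrogen H9, the hydroxyl oxygen O5, the amino nitrogen N7 and a neighbouring carbon that bears an amino and a hydroxyl group of its own. In the products, `[H]/N=C\C(N)(O)[C-:9]=[NH2+:7]` and `[OH2:5]`, H9 and O5 are gone from C9 and sit in a water molecule. The bond C9-H9 breaks, the bond C9-O5 breaks, and the bond O5-H9 forms. The drawn product writes C9 with a negative formal charge and N7 with a positive one, joined by a double bond.

The forecaster pictured H9 moving onto O5 while the carbon-oxygen bond opens, within a ring of the three atoms C9, H9 and O5. The forecaster argued that such a route should be costly, since two firm bonds at carbon would have to be given up while the new bond to hydrogen would form at a poor angle. It reasoned that the amino nitrogen on C9 would take up part of the developing vacancy at carbon, and that this should bring the cost down. The forecaster judged that the products would lie above the reactant, so the saddle point should come late. For the geometry it expected a carbon-hydrogen bond already stretched and a new oxygen-hydrogen bond already near its final length.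

The geometry comes before the energy. The bond to hydrogen at carbon starts with a C9-H9 distance of 1.10 Å at the reactant end of the path, and the optimised saddle point has a C9-H9 distance of 1.18 Å at the transition state. On this length, the forecast of 1.35 Å for C9-H9 is 0.17 Å longer than the calculated value. The partner of H9 is O5. The same structure shows an O5-H9 distance of 1.43 Å, and the water molecule ends with an O5-H9 distance of 0.99 Å at the product end of the path. The blind forecast of 1.25 Å for O5-H9 at the transition state is 0.18 Å shorter than the calculated value. The third bond of the ring is the one between carbon and oxygen. It begins with a C9-O5 distance of 1.42 Å at the reactant end of the path and reaches a C9-O5 distance of 2.29 Å at the transition state.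

Lengths of unlike bonds are hard to set against one another, and bond orders give a common scale. Throughout, charges are IAO charges and bond orders are Wiberg bond orders in the IAO basis, at B3LYP-D3(BJ)/def2-SVP. By this count, C9-O5 stands at 66% of its change in bond order at the transition state. For the two bonds to hydrogen, C9-H9 stands at 29% of its change in bond order, and O5-H9 stands at 29% of its change in bond order. In the comparison of the two breaking bonds, the bond order of C9-H9 at the transition state, 0.69, is larger than that of C9-O5, 0.37. As for the sequence, along the path C9-O5 changes before C9-H9, and the path has a single stage. The bond outside the ring takes part as well: the calculation finds a bond order of 1.54 for C9-N7 at the transition state. The charges tell where the electrons of the opening bond go. The oxygen carries -0.55 e on O5 at the reactant end of the path and -0.77 e on O5 at the transition state. The carbon has 0.19 e on C9 at the reactant end of the path and 0.03 e on C9 at the transition state. The analysis of the bond orders also yields a synchronicity of 0.71 at the transition state. Over the whole set, on average the three forming and breaking bonds stand at 42% of their change in bond order at the transition state. Regarding the place of the saddle point on the path, the blind forecast that the transition state would be late does not hold: the saddle point is central.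

What remains is the height of the climb. For the energies, barriers are counted from the minimum at the reactant end of the path; unless something else is named they are given in electronic energy, in the gas phase, at ωB97M-V/def2-TZVP//B3LYP-D3(BJ)/def2-SVP. The two ends of the path are separated by a 40.8 kcal/mol reaction energy in electronic energy between the minima at the two ends of the path at ωB97M-V/def2-TZVP//B3LYP-D3(BJ)/def2-SVP in the gas phase. The loss of water from C9 through the ring of three atoms comes with a 61.0 kcal/mol barrier in electronic energy above the minimum at the reactant end of the path at ωB97M-V/def2-TZVP//B3LYP-D3(BJ)/def2-SVP in the gas phase. Here the blind forecast of 58.0 kcal/mol for the barrier in electronic energy above the minimum at the reactant end of the path at ωB97M-V/def2-TZVP//B3LYP-D3(BJ)/def2-SVP in the gas phase lies 3.0 kcal/mol under the calculated value.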